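`CC(C)[C:1](/[CH:3]=[N:2]/C)=[C:7](\C)[CH3:8]>>CC(C)/[C:1](=[CH:3]/[NH:2]C)[C:7](C)=[CH2:8]`

`C/[N:2]=[CH:3]/[C:1](C(F)(F)F)=[C:7](/C)[CH3:8]>>C[NH:2]/[CH:3]=[C:1](/C(F)(F)F)[C:7](C)=[CH2:8]`

Read from left to right, both reactions drawn here are of one class: each is a [1,5] sigmatropic shift of hydrogen from a methyl group, cis to the imine carbon and facing the lone pair of nitrogen, to the nitrogen of a 1-azadiene, giving a dienamine.

What stays the same in both reactions is a chain of five heavy atoms: C8, C7, C1, C3 and N2. In the isopropyl member and in the trifluoromethyl member alike, the reactant has a methyl group on N2, which is double-bonded to C3. C3 bears one hydrogen and is joined to C1, and C1 is double-bonded to C7. C7 holds two methyl groups, and one of them, with C8 as its carbon, carries the hydrogen H8. In each reaction the bond H8-N2 forms and the bond H8-C8 breaks. In the same step C8-C7 rises to a double bond, C7-C1 drops to a single bond, C1-C3 rises to a double bond and C3-N2 drops to a single bond. The one group that is changed stands on C1: an isopropyl group in the isopropyl member, a trifluoromethyl group in the trifluoromethyl member. C1 is the middle atom of the chain, two bonds from C8 and two bonds from N2, and H8 is bonded to neither it nor its neighbours at either end of the reaction. Each product is a dienamine: N2 bears the former H8 and its methyl group, C3 is double-bonded to C1, and C7 carries a methyl group and a methylene end, C8.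

Gaps of 1.0 kcal/mol or less are left uncalled; all barriers here are electronic energies in the gas phase; no structure is optimised anew for either level: the geometries are those of B3LYP-D3(BJ)/def2-SVP; for either member a barrier is the height above the reactant at its lowest located minimum.

At B3LYP-D3(BJ)/def2-SVP the barrier is 24.0 kcal/mol for the isopropyl member and 21.6 kcal/mol for the trifluoromethyl member, a gap of 2.4 kcal/mol with the trifluoromethyl member as the lower.

The isopropyl member's barrier stands at 27.9 kcal/mol and the trifluoromethyl member's at 25.5 kcal/mol at ωB97M-V/def2-TZVP, a gap of 2.4 kcal/mol with the trifluoromethyl member as the lower.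

With the change of level the isopropyl member's barrier moves by +3.9 kcal/mol and the trifluoromethyl member's by +3.9 kcal/mol; the gap, the trifluoromethyl member's barrier less the isopropyl member's, stays at -2.4 kcal/mol: no move, to the tenth.

For the 59 pairs counted in this class, which 47 reactions make up, barriers move by 3.9 kcal/mol in the median, gaps by 0.3 kcal/mol, each taken without its sign; in eight of ten pairs the gap moves by 0.8 kcal/mol at most; counted over the 44 pairs whose gap is called at B3LYP-D3(BJ)/def2-SVP: the same order at ωB97M-V/def2-TZVP in 39, the other order in none, too close to call in 5; the count holds this pair too.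

With a further pair of the class in view, take the gap at B3LYP-D3(BJ)/def2-SVP as the estimate of the gap at ωB97M-V/def2-TZVP, usually to within 0.8 kcal/mol; against a gap's 0.3 kcal/mol, a barrier's own median move is 3.9 kcal/mol: twice as much or more; none of these numbers says how accurate either level is.

Worked on this pair: a move of 0.0 kcal/mol, within the 0.8 kcal/mol that eight of ten keep; the order of the two holds, with the trifluoromethyl member the lower at B3LYP-D3(BJ)/def2-SVP as at ωB97M-V/def2-TZVP.

How often such an estimate holds was counted on some computed cases of the class; for further cases it may hold less often.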